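Which bonds have to be made and broken in `CO[B:8](OC)[CH2:5][C:3](c1cccnc1)=[O:2]>>CO[B:8](OC)[O:2][C:3](c1cccnc1)=[CH2:5]`?

B8-O2 has to form and B8-C5 has to break. The step drawn here, read from left to right, is a 1,3-shift of boron from carbon to oxygen in an alpha-boryl ketone.

Start with the reactant, `CO[B:8](OC)[CH2:5][C:3](c1cccnc1)=[O:2]`. Its boron atom, B8, bears three groups: two methoxy groups and the methylene carbon C5. As drawn, boron has no fourth bond, and no atom in the molecule carries a formal charge. C5 bears B8, two hydrogens and the carbonyl carbon C3. C3 has a double bond to O2, and its third neighbour is a carbon of a pyridine ring. That ring is six-membered and holds one nitrogen. One ring carbon stands between the nitrogen and the ring carbon attached to C3. O2 has no bond other than the one to C3. Along the chain B8, C5, C3, O2, the oxygen stands three bonds from boron.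

The reaction joins one molecule to one molecule, and both sides hold the same atoms. One bond forms, B8-O2, and one breaks, B8-C5. C5-C3, a single bond in the reactant, rises to a double bond. C3-O2, the double bond of the ketone, drops to a single bond.

The product is `CO[B:8](OC)[O:2][C:3](c1cccnc1)=[CH2:5]`. Boron now bears three oxygens and no carbon: O2 and the two methoxy oxygens. C5 is a terminal methylene carbon, and C3 bears the oxygen that links it to boron. No hydrogen changes its place, and the methoxy groups and the pyridine ring stand as they did in the reactant.

B3LYP-D3(BJ)/def2-SVP, gas phase, for energies, geometries and harmonic frequencies alike; in this class one molecule passes through the saddle point, and both barriers count from the reactant at its lowest located minimum. Vibrations keep half a quantum each even at absolute zero: the zero-point energy; its change on the way to the saddle point goes into the barrier. 28.9 kcal/mol in electronic energy, 26.9 kcal/mol with zero-point energy: a correction of -2.0 kcal/mol. 59 reactions of the class are counted: their median correction is -0.8 kcal/mol, and four of five run from -2.0 kcal/mol to -0.1 kcal/mol. Among these reactions a correction of -0.8 kcal/mol brought the electronic barrier to the one with zero-point energy, within a margin of 1.2 kcal/mol, in at least four cases in five. What the median correction gives here, 28.1 kcal/mol, misses the computed 26.9 kcal/mol by 1.2 kcal/mol: inside the margin.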